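Picture what the forecaster had on the desk: the drawn structures, the list of bonds that change, and the method to be used. What was missing? Every number of the calculation. Let us start where it started, with `C[C:3](C)([CH:5]=O)[CH:1](O)O>>C[C:3](C)=[C:1](O)O.O=[CH2:5]`.

Read the drawing with me. C3 carries two methyl groups, the aldehyde carbon C5 and the carbon C1. C1 bears two hydroxyl groups and the hydrogen H1. In this step C1-H1 breaks, C5-H1 forms and C3-C5 breaks. C3-C1 rises to a double bond. The products are `C[C:3](C)=[C:1](O)O` and `[CH2:5]=O`. The reacting atoms C1, H1, C5 and C3 close a ring of four atoms at the transition state.

How did the forecast run from there? The forecaster reasoned that a cyclic transition state of this size has poor overlap, so that the barrier should be high. It thought that the substituents would temper this. The two hydroxyl groups on C1 were expected to make the migrating hydrogen hydridic and to support the emerging double bond. The two methyl groups on C3 should, in the forecaster's view, give a well-substituted alkene end. The aldehyde carbon was expected to be electrophilic enough to take up the hydrogen. For the geometry, the forecaster pictured the cleavage of C3-C5 running ahead of the hydrogen transfer. C1-H1 should therefore be stretched yet still intact at the saddle point, and C3-C5 was expected to be well on the way to rupture. The forecaster judged that bond breaking and bond making would each be about midway, so that the transition state should be central.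

Now to the optimised saddle point, geometry first. Where is the hydrogen? The structure has a C1-H1 distance of 1.12 Å at the reactant end of the path, and then a C1-H1 distance of 1.75 Å at the transition state. For this bond, the forecast of 1.35 Å for C1-H1 was 0.40 Å too short. On the receiving side you find a C5-H1 distance of 1.28 Å.

And the carbon-carbon bond that has to go? It starts with a C3-C5 distance of 1.52 Å at the reactant end of the path and shows a C3-C5 distance of 1.66 Å at the transition state. The forecast of 2.00 Å for C3-C5 was 0.34 Å too long.

How far has each bond come? A word on definitions: bond orders are Wiberg bond orders in the IAO basis and charges are IAO charges, at B3LYP-D3(BJ)/def2-SVP. By that count, C1-H1 has covered 78% of the way to its product bond order at the transition state, and C5-H1 has covered 68% of the way to its product bond order. For the third bond, C3-C5 has covered 21% of the way to its product bond order. As for the sequence, along the path C3-C5 lags behind C1-H1. The forecast that the cleavage of C3-C5 would run ahead of the hydrogen transfer does not hold. What moves in the imaginary mode? The mode has a single imaginary frequency of 923i cm-1, and C1-H1 makes up 74% of the stretching of the three forming and breaking bonds in the imaginary mode.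

Next, on average the three forming and breaking bonds stand at 56% of their change in bond order at the transition state. On the place of the saddle point along the path, the blind forecast that the transition state would be central holds: the saddle point is central.

How high is the climb? Note the convention: what follows is electronic energy at ωB97M-V/def2-TZVP on geometries from B3LYP-D3(BJ)/def2-SVP in the gas phase wherever nothing else is named, with each barrier counted from the minimum at the reactant end of the path. The calculation finds a barrier in electronic energy above the minimum at the reactant end of the path at ωB97M-V/def2-TZVP//B3LYP-D3(BJ)/def2-SVP in the gas phase that comes to 64.1 kcal/mol. Set against that number, the blind forecast of 50.0 kcal/mol for the barrier in electronic energy above the minimum at the reactant end of the path at ωB97M-V/def2-TZVP//B3LYP-D3(BJ)/def2-SVP in the gas phase was 14.1 kcal/mol too low.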